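`O=C1CC[N+:9](=[CH2:7])[N-:2]1.NC(=O)[CH:5]=[CH2:8]`

The bonds we have to make are C7-C5 and N2-C8, and we read them off the reaction as drawn: `O=C1CC[N+:9](=[CH2:7])[N-:2]1.NC(=O)[CH:5]=[CH2:8]>>NC(=O)[C@H:5]1[CH2:7][N:9]2CCC(=O)[N:2]2[CH2:8]1`. Nothing on the board is cut outright, but C7-N9 drops to a single bond and C5-C8 drops to a single bond. On the left, the five-membered ring holds N9 with a formal positive charge beside N2 with a formal negative charge. C7 is the methylene end on N9, C8 is the methylene end on C5, and C5 carries the carbamoyl group. The step drawn here, read from left to right, is a 1,3-dipolar cycloaddition of an azomethine imine to an alkene. The transition state we are looking at is exo, with the carbonyl of the carbamoyl group s-trans to the C5-C8 double bond.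

So, how high is the climb to this saddle point? And how does that one saddle point read in other kinds of energy and at other levels?

Let us fix our convention now: unless the sentence names something else, read every energy as electronic energy at ωB97M-V/def2-TZVP on geometries from B3LYP-D3(BJ)/def2-SVP in the gas phase and every barrier as measured from the separated molecules. We begin from a barrier that comes to 6.3 kcal/mol in electronic energy above the separated molecules at ωB97M-V/def2-TZVP//B3LYP-D3(BJ)/def2-SVP in the gas phase.

Now we walk through the kinds of energy. Zero-point energy comes next, and we write down a barrier that comes to 8.1 kcal/mol in electronic energy with zero-point energy above the separated molecules at ωB97M-V/def2-TZVP//B3LYP-D3(BJ)/def2-SVP in the gas phase. Enthalpy brings us to a barrier that comes to 7.4 kcal/mol in enthalpy above the separated molecules at ωB97M-V/def2-TZVP//B3LYP-D3(BJ)/def2-SVP in the gas phase. With free energy on the board, the calculation has a barrier that comes to 21.3 kcal/mol in free energy (harmonic, 1 atm) above the separated molecules at ωB97M-V/def2-TZVP//B3LYP-D3(BJ)/def2-SVP in the gas phase. At the level of the geometries themselves, going from electronic energy to free energy (harmonic, 1 atm) at B3LYP-D3(BJ)/def2-SVP in the gas phase raises the barrier, counted from the separated molecules, by 15.0 kcal/mol.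

Then come the soft vibrations. The treatment of low modes after Grimme gives each vibration an entropy between that of a harmonic oscillator and that of a free rotor, closer to the rotor the softer the vibration, while zero-point energy and enthalpy stay harmonic. That treatment yields a barrier that comes to 21.7 kcal/mol in free energy (low modes after Grimme, 1 atm) above the separated molecules at ωB97M-V/def2-TZVP//B3LYP-D3(BJ)/def2-SVP in the gas phase.

Now we change the standard state, and the harmonic treatment stands at a barrier that comes to 19.4 kcal/mol in free energy (harmonic, 1 M) above the separated molecules at ωB97M-V/def2-TZVP//B3LYP-D3(BJ)/def2-SVP in the gas phase. The low modes after Grimme give a barrier that comes to 19.8 kcal/mol in free energy (low modes after Grimme, 1 M) above the separated molecules at ωB97M-V/def2-TZVP//B3LYP-D3(BJ)/def2-SVP in the gas phase.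

Next we keep the geometries and change only the level. On the geometries optimised at B3LYP-D3(BJ)/def2-SVP, the saddle point's and those of the minima on both sides, the barrier in electronic energy above the separated molecules in the gas phase comes to 2.5 kcal/mol at B3LYP-D3(BJ)/def2-SVP, 11.1 kcal/mol at B3LYP/6-31G(d), 2.3 kcal/mol at B3LYP-D3(BJ)/6-31G(d), 3.9 kcal/mol at PBE0-D3(BJ)/def2-TZVP and 6.3 kcal/mol at ωB97M-V/def2-TZVP. Let us write each one against the level of the geometries. For the first of these pairs, with B3LYP-D3(BJ)/def2-SVP as the reference, B3LYP/6-31G(d)//B3LYP-D3(BJ)/def2-SVP gives a barrier, counted from the separated molecules, that is 8.6 kcal/mol higher, in electronic energy in the gas phase. For the second pair, with B3LYP-D3(BJ)/def2-SVP as the reference, B3LYP-D3(BJ)/6-31G(d)//B3LYP-D3(BJ)/def2-SVP moves the barrier, counted from the separated molecules, by no more than 0.2 kcal/mol, in electronic energy in the gas phase: the two values count as about the same. For the third pair, with B3LYP-D3(BJ)/def2-SVP as the reference, PBE0-D3(BJ)/def2-TZVP//B3LYP-D3(BJ)/def2-SVP gives a barrier, counted from the separated molecules, that is 1.4 kcal/mol higher, in electronic energy in the gas phase.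

Where does the step lead us?

The path shows a reaction energy of -27.3 kcal/mol in electronic energy between the minima at the two ends of the path at B3LYP-D3(BJ)/def2-SVP in the gas phase.

The step has a reaction energy of -32.3 kcal/mol in electronic energy between the minima at the two ends of the path at ωB97M-V/def2-TZVP//B3LYP-D3(BJ)/def2-SVP in the gas phase.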